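`CC(=O)[N-:8]/[N+:3](C)=[N:1]/C.N#CC[CH:5]=[CH2:7]`

Two bonds to make: N1-C5 and N8-C7, in `CC(=O)[N-:8]/[N+:3](C)=[N:1]/C.N#CC[CH:5]=[CH2:7]>>CC(=O)[N:8]1[N:3](C)[N:1](C)[C@@H:5](CC#N)[CH2:7]1`. Nothing is drawn as breaking outright. N1-N3 drops to a single bond, and C5-C7 drops to a single bond. The step drawn here, read from left to right, is a 1,3-dipolar cycloaddition of an azimine to an alkene.

Reading the left side: N8 carries the acetyl group and the formal negative charge, N3 carries a methyl group and the formal positive charge, and N1 carries the other methyl group. In the alkene, C5 bears the cyanomethyl group and C7 is the methylene end. N1 joins C5 and N8 joins C7, so a five-membered ring closes, with N8, N3, N1, C5 and C7 as its atoms. The right side shows no formal charges. In the calculation the transition state has the endo shape.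

The saddle point and the minima on both sides were optimised at B3LYP-D3(BJ)/def2-SVP in gas phase. Every other level below is a single point on those geometries. Open questions for these notes: how high is the barrier at the geometry's own level, what is the reaction energy there, and how far apart do the numbers lie at each other level?

Unless something else is named, an energy here is an electronic energy at B3LYP-D3(BJ)/def2-SVP in the gas phase and a barrier is counted from the separated molecules. For the geometry's own level the calculation gives a barrier that comes to 5.2 kcal/mol in electronic energy above the separated molecules at B3LYP-D3(BJ)/def2-SVP in the gas phase. Beside it stands a reaction energy of -49.6 kcal/mol in electronic energy between the separate, relaxed molecules of the two sides at B3LYP-D3(BJ)/def2-SVP in the gas phase.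

Now the other levels, one name at a time. Start with B3LYP/6-31G(d): what does it make of these structures? The step comes out with a barrier that comes to 15.7 kcal/mol in electronic energy above the separated molecules at B3LYP/6-31G(d)//B3LYP-D3(BJ)/def2-SVP in the gas phase. Next to that barrier goes a reaction energy of -39.9 kcal/mol in electronic energy between the separate, relaxed molecules of the two sides at B3LYP/6-31G(d)//B3LYP-D3(BJ)/def2-SVP in the gas phase. From B3LYP-D3(BJ)/def2-SVP to B3LYP/6-31G(d)//B3LYP-D3(BJ)/def2-SVP the barrier, counted from the separated molecules, rises by 10.5 kcal/mol; both barriers are in electronic energy in the gas phase.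

Next in line is ωB97X-D/6-311+G(d,p), with the same questions. Here the step has a barrier that comes to 11.2 kcal/mol in electronic energy above the separated molecules at ωB97X-D/6-311+G(d,p)//B3LYP-D3(BJ)/def2-SVP in the gas phase. Its partner number is a reaction energy of -52.2 kcal/mol in electronic energy between the separate, relaxed molecules of the two sides at ωB97X-D/6-311+G(d,p)//B3LYP-D3(BJ)/def2-SVP in the gas phase. From B3LYP-D3(BJ)/def2-SVP to ωB97X-D/6-311+G(d,p)//B3LYP-D3(BJ)/def2-SVP the barrier, counted from the separated molecules, rises by 6.0 kcal/mol; both barriers are in electronic energy in the gas phase.

Two levels remain. The basis set of PBE0-D3(BJ)/def2-SVP is the one of the geometry's own level. This step then carries a barrier that comes to 3.8 kcal/mol in electronic energy above the separated molecules at PBE0-D3(BJ)/def2-SVP//B3LYP-D3(BJ)/def2-SVP in the gas phase. Beside it goes a reaction energy of -57.9 kcal/mol in electronic energy between the separate, relaxed molecules of the two sides at PBE0-D3(BJ)/def2-SVP//B3LYP-D3(BJ)/def2-SVP in the gas phase. From B3LYP-D3(BJ)/def2-SVP to PBE0-D3(BJ)/def2-SVP//B3LYP-D3(BJ)/def2-SVP the barrier, counted from the separated molecules, falls by 1.4 kcal/mol; both barriers are in electronic energy in the gas phase.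

M06-2X/def2-TZVP closes the round. The saddle point stands at a barrier that comes to 13.5 kcal/mol in electronic energy above the separated molecules at M06-2X/def2-TZVP//B3LYP-D3(BJ)/def2-SVP in the gas phase. For the whole step there is a reaction energy of -48.8 kcal/mol in electronic energy between the separate, relaxed molecules of the two sides at M06-2X/def2-TZVP//B3LYP-D3(BJ)/def2-SVP in the gas phase. From B3LYP-D3(BJ)/def2-SVP to M06-2X/def2-TZVP//B3LYP-D3(BJ)/def2-SVP the barrier, counted from the separated molecules, rises by 8.3 kcal/mol; both barriers are in electronic energy in the gas phase.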